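On seeing `C#C[CH2:1][NH:3]O`, the forecaster thought of a loss of both hydrogen atoms from one carbon. The drawn structures show what is at stake. C1 carries H1a and H1b, an ethynyl group and the nitrogen N3, which in turn bears a hydroxyl group. In the step `C#C[CH2:1][NH:3]O>>C#C/[C-:1]=[NH+:3]\O.[H][H]` the bonds C1-H1a and C1-H1b break and the bond H1a-H1b forms. The products are dihydrogen, `[H][H]`, and `C#C/[C-:1]=[NH+:3]\O`, drawn with a negative formal charge on C1 and a positive one on N3. The reacting atoms C1, H1a and H1b close a ring of three atoms at the transition state.

The forecaster reasoned that such a departure of dihydrogen from a saturated carbon should be difficult. It reasoned that two strong bonds from carbon to hydrogen would have to give way in one event, and that the new bond between the hydrogens could repay this cost only once both atoms had come close to each other. The ethynyl group was expected to take up some of the negative charge developing on C1. The lone pair on N3 was expected to help as well by sharing itself with the carbon. The forecaster concluded that these two substituents should moderate the barrier somewhat, and that the barrier would still be of the size usual for extrusions of hydrogen. The forecaster judged the charge-separated product to be high in energy, so the step should cost energy overall. From this the forecaster inferred a product-like transition state. The C1-H1a bond should then be stretched beyond its normal length, and the H1a-H1b distance was expected to stand only slightly above that of free dihydrogen. The forecaster pictured the transition state as late.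

The geometry comes before the energy. The optimised reactant has C1-H1a at 1.11 Å at the reactant end of the path and C1-H1b at 1.10 Å. At the saddle point the new bond is the one to ask about, and the calculation finds H1a-H1b at 0.95 Å at the transition state. The forecast of 0.95 Å for H1a-H1b came out exactly right, which counts as a hit. For reference, the released molecule has H1a-H1b at 0.76 Å at the product end of the path. Next come the two bonds from carbon to hydrogen. The saddle point shows C1-H1a at 1.75 Å at the transition state. On this distance, the forecast of 1.55 Å for C1-H1a came out 0.20 Å too short. Its partner on the same carbon is found with C1-H1b at 1.27 Å. The stationary point carries a single imaginary frequency of 1098i cm-1, and of the stretching of the three forming and breaking bonds in the imaginary mode, C1-H1a makes up 40%.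

How high does this three-membered arrangement lie? As to the convention, barriers are counted from the minimum at the reactant end of the path; unless something else is named they are given in electronic energy, in the gas phase, at ωB97M-V/def2-TZVP//B3LYP-D3(BJ)/def2-SVP. The climb from `C#CCNO` comes out as a barrier of 81.8 kcal/mol in electronic energy above the minimum at the reactant end of the path at ωB97M-V/def2-TZVP//B3LYP-D3(BJ)/def2-SVP in the gas phase. Regarding the height, the blind forecast of 84.0 kcal/mol for the barrier in electronic energy above the minimum at the reactant end of the path at ωB97M-V/def2-TZVP//B3LYP-D3(BJ)/def2-SVP in the gas phase came out 2.2 kcal/mol too high. The other side of the path is described by a reaction energy of 53.5 kcal/mol in electronic energy between the minima at the two ends of the path at ωB97M-V/def2-TZVP//B3LYP-D3(BJ)/def2-SVP in the gas phase.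

What remains is the place of the saddle point between the two ends, which is read from bond orders. Here by bond order is meant the Wiberg bond order in the IAO basis, by charge the IAO charge, at B3LYP-D3(BJ)/def2-SVP. Bond by bond, C1-H1a has made 60% of its change in bond order at the transition state, while C1-H1b has made 43% of its change in bond order. For the new bond, H1a-H1b has made 41% of its change in bond order. The neighbouring bond to nitrogen takes part too, with a C1-N3 bond order of 1.38. Over the ring, the three forming and breaking bonds have made 48% of their change in bond order on average. The blind forecast that the transition state would be late does not hold: the transition state is central.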